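Faced with `[O-][N+](c1n[c:4]([Cl:6])c(NC[C@@H](CO)O)nc1N)=O.C(C[NH2:8])C>>c1(NC[C@@H](CO)O)[c:4]([NH2+:8]CCC)nc([N+](=O)[O-])c(N)n1.[Cl-:6]`, the forecaster thought about charge. The change drawn is an attack by a neutral amine on a heteroaryl carbon that bears chlorine. Two bonds are involved: C4-N8 forms and C4-Cl6 breaks. The forecaster reasoned that neutral partners must build separated charge here, and it judged that costly. It thought the only relief would be internal, with the hydrogens on N8 leaning toward Cl6.

What about the ring? The forecaster reasoned that the nitro group meta to C4 would help by induction alone. It expected the amino group para to C4 and the alkylamino group ortho to it to push electron density into the very positions that must hold the incoming charge. It concluded that the ring would be less electrophilic than its nitro group and two ring nitrogens suggest. From this reasoning it inferred one figure for the barrier and one length for each of the two bonds at the saddle point.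

All of that is inference from drawings. What has to be known to test it? Three things: how high the barrier is, and how long each of the two bonds is at the transition state. Before a single energy can be weighed, its terms have to be fixed. The scale is gas-phase free energy (1 atm, 298 K, Grimme's treatment of low modes), from the two partners' complex, except where stated. OrbMol v2 (a neural network potential) gave both energies and geometries.

The first thing worth asking is how the two sides compare. The calculation reports a reaction energy that comes to -9.5 kcal/mol from one end of the path to the other, with the products together as an ion pair. That leaves the question of height. How high is the climb? This step carries a barrier of 38.4 kcal/mol. The blind forecast of 32.0 kcal/mol for the barrier lay 6.4 kcal/mol too low. The barrier rests on a single initial conformer.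

Now the bonds, and here too the measures have to be pinned down. Bond orders (Wiberg) and charges were taken from GFN2-xTB. How long is C4-N8 in the picture that matters? A yardstick is needed, and the product gives one, with C4-N8 measuring 1.45 Å at the product end of the path. Next comes C4-N8 measuring 1.77 Å at the saddle. The forecast of 1.70 Å for C4-N8 proved 0.07 Å too short. Length is one measure and bonding another. The same structure carries a C4-N8 bond order of 0.53.

The other bond gets the same questions. The reactant gives its reference, with C4-Cl6 at 1.74 Å at the reactant end of the path. Next comes a C4-Cl6 bond order of 0.67 at the saddle, beside C4-Cl6 measuring 1.99 Å in the transition structure. The guess of 2.10 Å for C4-Cl6 came out 0.11 Å too long. The potential mimics ωB97M-V in def2-TZVPD. A shift fitted to DFT on similar steps lowered the energy of the saddle point by three tenths of a kcal/mol.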